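In `[N-:5]=[N+:7]=[N:9]c1c(F)c(F)c(F)c(F)c1F` the azide chain N9-N7-N5 hangs by N9 on a pentafluorophenyl ring, and N5 is its free end. In `[CH2:3]=[CH:1]C(N)=O` the alkene carbon C1 carries the primary amide group, while C3 is a plain methylene end. The product `NC(=O)[C@H:1]1[CH2:3][N:9](c2c(F)c(F)c(F)c(F)c2F)[N:7]=[N:5]1` is a ring of five atoms in which N9-C3 forms and N5-C1 forms, and C3-C1 and N9-N7 each drop to a single bond.

How high should the climb be? The forecaster reasoned that the fluorinated ring and the amide group pull electrons out of both partners, so that the two would interact poorly. It thought that the better accepting azide would offset a part of this mismatch. For the reaction energy the forecaster argued that two sigma bonds would replace two pi bonds, while the weak nitrogen-nitrogen single bond of the new ring should limit the release.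

A convention comes before any energy: what follows is electronic energy at ωB97M-V/def2-TZVP on geometries from B3LYP-D3(BJ)/def2-SVP in the gas phase wherever nothing else is named, with each barrier counted from the separated molecules. For the saddle point with the amide carbonyl group s-cis to the reacting double bond, the calculation finds a barrier of 14.3 kcal/mol in electronic energy above the separated molecules at ωB97M-V/def2-TZVP//B3LYP-D3(BJ)/def2-SVP in the gas phase. On that height, the blind forecast of 22.0 kcal/mol for the barrier in electronic energy above the separated molecules at ωB97M-V/def2-TZVP//B3LYP-D3(BJ)/def2-SVP in the gas phase lies 7.7 kcal/mol over the calculated value. The ring closure ends with a reaction energy in electronic energy between the separate, relaxed molecules of the two sides at ωB97M-V/def2-TZVP//B3LYP-D3(BJ)/def2-SVP in the gas phase that comes to -32.0 kcal/mol. The blind forecast of -26.0 kcal/mol for the reaction energy in electronic energy between the separate, relaxed molecules of the two sides at ωB97M-V/def2-TZVP//B3LYP-D3(BJ)/def2-SVP in the gas phase lies 6.0 kcal/mol over the calculated value.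

What does the kind of energy do to this number? Zero-point energy is the vibrational energy that a molecule keeps even in its lowest state. As to its effect, going from electronic energy to electronic energy with zero-point energy at B3LYP-D3(BJ)/def2-SVP in the gas phase raises the barrier, counted from the separated molecules, by 1.4 kcal/mol. Going from electronic energy to enthalpy at B3LYP-D3(BJ)/def2-SVP in the gas phase moves the barrier, counted from the separated molecules, by 0.7 kcal/mol, which counts as about the same. With the thermal and entropic terms included, the same saddle point stands at a barrier of 28.2 kcal/mol in free energy (harmonic, 1 atm) above the separated molecules at ωB97M-V/def2-TZVP//B3LYP-D3(BJ)/def2-SVP in the gas phase. Treating the low modes differently leads to a barrier of 29.6 kcal/mol in free energy (low modes after Grimme, 1 atm) above the separated molecules at ωB97M-V/def2-TZVP//B3LYP-D3(BJ)/def2-SVP in the gas phase, and the other standard state to a barrier of 27.7 kcal/mol in free energy (low modes after Grimme, 1 M) above the separated molecules at ωB97M-V/def2-TZVP//B3LYP-D3(BJ)/def2-SVP in the gas phase.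

From where is the count taken? The two partners can bind to a complex ahead of the saddle point, and from there one obtains a barrier of 22.4 kcal/mol in electronic energy above the complex of the two partners at ωB97M-V/def2-TZVP//B3LYP-D3(BJ)/def2-SVP in the gas phase. At the level of the geometries, counted from the complex of the two partners the barrier in electronic energy at B3LYP-D3(BJ)/def2-SVP in the gas phase is 10.1 kcal/mol higher than counted from the separated molecules. One caution: in a basis of this size each partner borrows the other's basis functions once the two are close, which lowers the complex and the transition state by a few kcal/mol against the separated molecules (basis-set superposition).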